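What could the forecaster see? It had the drawn structures and the bonds that change, and it had no number from the calculation. The step as drawn is `CS[C:9](=[S:5])[O:1][C@@H:2](C=O)[CH2:7]c1ccco1>>CS[C:9]([SH:5])=[O:1].O=C/[CH:2]=[CH:7]/c1ccco1`. As drawn, from left to right, this step is a Chugaev elimination.

What can be read off the drawing? In the reactant, C2 carries O1 and the aldehyde group, and C7 carries H7 and the furan ring. C9 carries O1, S5 and the methylthio group. H7-S5 forms, while H7-C7 and C2-O1 break. C7-C2 rises to a double bond, O1-C9 rises to a double bond, and C9-S5 drops to a single bond. Counting S5, C9, O1, C2, C7 and H7 gives a ring of six reacting atoms. The drawing cannot tell how high the barrier stands, how long the changing bonds are at the saddle point, or where that point lies along the path.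

The forecaster pictured S5 reaching back over the cyclic arrangement to take H7 from C7. It reasoned that the furan ring should weaken the breaking bond to H7. The forecaster argued that the new alkene would gain conjugation with the furan on one side and the aldehyde on the other. The forecaster thought that the aldehyde should help C2-O1 to stretch. The forecaster concluded that these groups should bring the barrier below that of the parent case. For the geometry, the forecaster assumed a fairly synchronous cyclic arrangement. It guessed a definite stretch of C2-O1 from its resting length, and it guessed how much H7-S5 would still have to shorten on the way to the product. The forecaster judged that the saddle point would lie midway along the path, resembling neither end.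

Now each of these needs a number, and the height of the climb comes before anything else. The convention matters here: unless something else is named, barriers are counted from the minimum at the reactant end of the path and given in electronic energy, in the gas phase, at PBE0-D3(BJ)/def2-TZVP//B3LYP-D3(BJ)/def2-SVP. Does one functional alone carry the answer? Five levels can be set side by side: the barrier in electronic energy above the minimum at the reactant end of the path in the gas phase, always with the saddle point and the minima on both sides as optimised at B3LYP-D3(BJ)/def2-SVP, comes to 35.7 kcal/mol at B3LYP-D3(BJ)/def2-SVP, 43.1 kcal/mol at M06-2X/6-311+G(d,p), 43.9 kcal/mol at M06-2X/def2-TZVP, 40.2 kcal/mol at ωB97X-D/6-311+G(d,p) and 37.5 kcal/mol at PBE0-D3(BJ)/def2-TZVP. The blind forecast of 27.0 kcal/mol for the barrier in electronic energy above the minimum at the reactant end of the path at PBE0-D3(BJ)/def2-TZVP//B3LYP-D3(BJ)/def2-SVP in the gas phase was 10.5 kcal/mol too low.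

Does the medium change that picture? At B3LYP-D3(BJ)/def2-SVP, in electronic energy, the SMD (solvation model based on density) continuum model of acetonitrile in place of the gas phase lowers the barrier, counted from the reactant at its lowest located minimum, by 1.5 kcal/mol. For the other medium, at B3LYP-D3(BJ)/def2-SVP, in electronic energy, the SMD (solvation model based on density) continuum model of toluene in place of the gas phase moves the barrier, counted from the reactant at its lowest located minimum, by 0.7 kcal/mol: the two values count as about the same. And what separates the two ends of the path? The step comes with a -2.3 kcal/mol reaction energy between the minima at the two ends of the path, in electronic energy at PBE0-D3(BJ)/def2-TZVP//B3LYP-D3(BJ)/def2-SVP in the gas phase.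

Next, the lengths. Take the bond to the ester oxygen: the reactant end has C2-O1 measuring 1.44 Å at the reactant end of the path, and the saddle point has C2-O1 measuring 1.98 Å at the transition state. The forecast of 1.95 Å for C2-O1 was 0.03 Å too short, which counts as a hit. On the sulfur side, the product end has H7-S5 measuring 1.35 Å at the product end of the path, and the saddle point has H7-S5 measuring 1.84 Å at the transition state. The forecast of 1.65 Å for H7-S5 was 0.19 Å too short. The hydrogen's old partner shows H7-C7 measuring 1.10 Å at the reactant end of the path, and then H7-C7 measuring 1.22 Å at the transition state.

A length leaves open how much of a bond remains, and that has to be known too. Here, by bond order is meant the Wiberg bond order in the IAO basis, by charge the IAO charge, at B3LYP-D3(BJ)/def2-SVP. Of the two breaking bonds, the bond order of C2-O1 at the transition state, 0.37, is smaller than that of H7-C7, 0.61. The incoming sulfur shows an H7-S5 bond order of 0.28 at the transition state. The remaining framework shows a C7-C2 bond order of 1.23, an O1-C9 bond order of 1.42 and a C9-S5 bond order of 1.34. What of the charges, atom by atom? O1 carries a charge of -0.31 e on O1 at the reactant end of the path, and then a charge of -0.41 e on O1 at the transition state. S5 carries a charge of -0.15 e on S5 at the reactant end of the path, and then a charge of -0.13 e on S5 at the transition state.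

Does anything stand between the two ends of the path? The path has a single stage. How far has each bond come at the saddle point? H7-S5 has covered 29% of the way to its product bond order at the transition state, and H7-C7 has covered 34% of the way to its product bond order. For the bond to the ester oxygen, C2-O1 has covered 58% of the way to its product bond order. The saddle point is thus less synchronous than the forecaster assumed, with the breaking of C2-O1 ahead of the hydrogen transfer. Across the set, the three forming and breaking bonds have made 40% of their change in bond order on average. The blind forecast that the transition state would be central holds: the saddle point is central.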